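Problem: for the double hydrogen transfer `C/[CH:3]=[CH:6]\N.N[CH2:8][NH2:1]>>[H]/[N:1]=[CH:8]\N.C[CH2:3][CH2:6]N`, how high is the barrier and what is the reaction energy? The convention for the answer is this: the level is B3LYP-D3/TZVP in the gas phase and the energies are given in electronic energy, unless something else is named; a barrier is counted from the separate reactants, each as the data set optimised it on its own. The energies are the RGD1 data set's own, at B3LYP-D3/TZVP; the set assigned the saddle point to this reaction with a trained classifier and reports no path followed from it at a DFT level; bond orders and charges are ours, at B3LYP-D3(BJ)/def2-SVP on the data set's geometries.

Solution. Read the structures as drawn. The reactants are `C/[CH:3]=[CH:6]\N`, which holds a double bond between C3 and C6, and `N[CH2:8][NH2:1]`, in which C8 stands between two nitrogen atoms. C3 bears a methyl group and C6 bears an amino group. C8 carries H8, and its neighbour N1 carries H1. In the products `[H]/[N:1]=[CH:8]\N` and `C[CH2:3][CH2:6]N`, both hydrogen atoms sit on the former alkene carbons. Four bonds are therefore made or unmade. H8-C3 forms and C8-H8 breaks. H1-C6 forms and N1-H1 breaks. C6-C3 drops to a single bond, and C8-N1 rises to a double bond. The reacting atoms C3, C6, H1, N1, C8 and H8 close a ring of six at the saddle point.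

How high should the climb be? The forecaster reasoned that H8 would leave C8 with hydride character and that H1 would leave N1 with proton character. It thought that the amino group would make C3 the electron-rich end of the double bond and C6 the electron-poor end. The hydride would then be expected to go to C6 and the proton to C3, whereas the ring was thought to force the opposite pairing. The forecaster argued that this mismatch should add to the height of the climb. It reasoned further that the driving force should be small, since one partner would win conjugation while the other would give its own up. The methyl group on C3 was thought to be a further handicap for receiving a hydride.

For this step the calculation gives a barrier of 45.6 kcal/mol in electronic energy at B3LYP-D3/TZVP in the gas phase (above the separate reactants, each as the data set optimised it on its own). On the height of the climb, the blind forecast of 40.0 kcal/mol for the barrier in electronic energy at B3LYP-D3/TZVP in the gas phase (above the separate reactants, each as the data set optimised it on its own) came out 5.6 kcal/mol too low. Between the two sides the calculation gives a reaction energy of -9.9 kcal/mol in electronic energy at B3LYP-D3/TZVP in the gas phase (between the molecules of the two sides, each as the data set optimised it on its own). For the way back it gives a reverse barrier of 55.5 kcal/mol in electronic energy at B3LYP-D3/TZVP in the gas phase (above the separate products, each as the data set optimised it on its own).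

How far has each hydrogen come at the saddle point? The forecaster expected the transfer of H1 to be rather advanced. It reasoned that the bond from nitrogen to hydrogen would be the weaker and the more polar of the two that break, but was mistaken on the first count, since an amine N-H bond is stronger than a C-H bond next to an amino group.

The geometry of the calculation shows an N1-H1 distance of 1.18 Å at the transition state and an H1-C6 distance of 1.53 Å. On the breaking bond, the forecast of 1.30 Å for N1-H1 came out 0.12 Å too long, which counts as a hit. On the forming bond, the forecast of 1.45 Å for H1-C6 came out 0.08 Å too short, which counts as a hit. The other hydrogen is found with a C8-H8 distance of 1.51 Å and an H8-C3 distance of 1.27 Å.

The bond orders put the same question in another measure; the charges are IAO charges and the bond orders are of Wiberg's kind, in the IAO basis, at B3LYP-D3(BJ)/def2-SVP on the data set's geometries. For the transfer of H8, C8-H8 has made 63% of its change in bond order at the transition state, and H8-C3 has made 62% of its change in bond order. For the transfer of H1, N1-H1 has made 35% of its change in bond order, and H1-C6 has made 34% of its change in bond order. The transfer of H1 is thus less advanced than the forecaster expected. Comparing the two breaking bonds, C8-H8 is further along than N1-H1 at the transition state. Comparing the two forming bonds, H8-C3 is further along than H1-C6 at the transition state. Over all four, the four forming and breaking bonds have made 48% of their change in bond order on average at the transition state, and the saddle point is central. The two heavy-atom bonds of the ring appear as C8-N1 with a bond order of 1.29 at the transition state and C6-C3 with a bond order of 1.25. What charge do the two hydrogen atoms carry? The calculation gives a charge of 0.09 e on H8 and a charge of 0.18 e on H1.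

The answer: a barrier of 45.6 kcal/mol in electronic energy at B3LYP-D3/TZVP in the gas phase (above the separate reactants, each as the data set optimised it on its own); a reaction energy of -9.9 kcal/mol in electronic energy at B3LYP-D3/TZVP in the gas phase (between the molecules of the two sides, each as the data set optimised it on its own).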